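Notes to self, read off `C(=N/[CH3:4])/[O+:5]=[CH-:8]>>C1=N[CH2:4][CH2:8][O:5]1`. In the reactant `[CH-:8]=[O+:5]/C=N\[CH3:4]`, C8 is the terminal carbon. It carries the formal negative charge and is drawn doubly bonded to O5, which carries the formal positive charge. O5 is attached to an imine carbon, and the imine nitrogen bears the methyl group C4, with H4 as one of its hydrogens. The product `C1=N[CH2:4][CH2:8][O:5]1` is a five-membered ring in which C4 and C8 are neighbours, the former H4 sits on C8, and the formal charges are gone.

Bond bookkeeping from the drawings: C4-H4 breaks, C8-H4 forms, and C8-C4 forms and closes the ring. C8-O5 drops to a single bond. The three reacting atoms C4, H4 and C8 form a three-membered ring at the transition state, so C8 has to meet both ends of one carbon-hydrogen bond.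

Questions to carry forward. How stretched is C4-H4 at the saddle point? How close has C8 come to H4 and to C4? Which side does the saddle point look like? How high is the barrier, and how do the two sides compare in energy?

The energies at B97-D3/def2-mSVP are electronic energies in the gas phase, each side as the set optimised it: the energies and the saddle point come from the data set of Grambow, Pattanaik and Green, which checked that the motion of the imaginary mode fits the bonds that change and reports no path followed down from the saddle point. Ours, at B3LYP-D3(BJ)/def2-SVP on the set's geometries, are the bond orders (Wiberg, IAO basis), the IAO charges and any energy named at that level. The set lists the step the other way round, so the barrier at the set's level is counted from the set's energies of the saddle point and of the side told here as the reactant.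

Geometry comes next. The optimised saddle point has 1.21 Å for C4-H4 and 1.51 Å for C8-H4 and 2.45 Å for C8-C4 at the transition state. For reference, the calculation gives a C4-H4 distance of 1.10 Å in the reactant, and the ring bond ends up with a C8-C4 distance of 1.56 Å in the product.

How far has each bond come in bond order? On the hydrogen: C4-H4 has made 30% of its change in bond order at the transition state, and C8-H4 has made 30% of its change in bond order. On the ring closure: C8-C4 has made 22% of its change in bond order. Pooled, on average the three forming and breaking bonds stand at 27% of their change in bond order. On the question of which side it looks like: the transition state is early.

What about the carbon-oxygen bond? The computed structure shows a C8-O5 bond order of 1.20 at the transition state.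

Does C8 keep its charge? The charges come out as -0.11 e on C8 in the reactant and -0.16 e on C8 at the transition state.

Now the energies. The computed climb is a 4.5 kcal/mol barrier above the reactant. Comparing the two sides yields a reaction energy that comes to -76.2 kcal/mol. The way back faces an 80.6 kcal/mol reverse barrier above the product.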